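`CC[CH2:9][C@@H:7](C=O)[O:5][C:1](SC)=[S:3]>>CC/[CH:9]=[CH:7]\C=O.CS[C:1](=[O:5])[SH:3]`

`CO[CH2:9][C@@H:7](C=O)[O:5][C:1](SC)=[S:3]>>CO/[CH:9]=[CH:7]\C=O.CS[C:1](=[O:5])[SH:3]`

Read from left to right, both reactions drawn here are of one class: each is a Chugaev elimination.

The single change between the two structures is the group on C9: an ethyl group in the ethyl member, and a methoxy group, bound through its oxygen, in the methoxy member. Each reactant is a methyl xanthate of an aldehyde. C7, a stereocentre, carries the aldehyde group, a hydrogen, C9 and the xanthate oxygen O5; O5 leads to C1, which is double-bonded to S3 and also bears a methylsulfanyl group. C9 carries H9 and is a reacting atom: the varied group sits directly on it. In both members the H9-S3 bond forms, while the H9-C9 bond and the C7-O5 bond break. C9-C7 rises to a double bond, O5-C1 rises to a double bond and C1-S3 drops to a single bond. The reacting atoms H9, C9, C7, O5, C1 and S3 form a ring of six atoms at the transition state. One product is an unsaturated aldehyde, with the varied group on C9 and the aldehyde group on C7 drawn cis: it carries the ethyl group in the ethyl member and the methoxy group in the methoxy member. The other product, common to both, is a methyl ester of dithiocarbonic acid, in which C1 bears O5 as its carbonyl oxygen and S3 as a thiol sulfur.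

Gaps of 1.0 kcal/mol or less are left uncalled; the barriers are given in electronic energy, in the gas phase; for either member a barrier is the height above the reactant at its lowest located minimum; one set of geometries, from B3LYP-D3(BJ)/def2-SVP, serves both levels.

The barriers at B3LYP-D3(BJ)/def2-SVP are 38.4 kcal/mol for the ethyl member and 39.4 kcal/mol for the methoxy member; at 1.0 kcal/mol apart the two are too close to call.

At ωB97M-V/def2-TZVP the barrier is 44.2 kcal/mol for the ethyl member and 46.2 kcal/mol for the methoxy member; between the two lies a gap of 2.0 kcal/mol, the ethyl member being the lower.

The change from B3LYP-D3(BJ)/def2-SVP to ωB97M-V/def2-TZVP moves the ethyl member's barrier by +5.8 kcal/mol and the methoxy member's by +6.8 kcal/mol; the gap, the methoxy member's barrier less the ethyl member's, goes from +1.0 kcal/mol to +2.0 kcal/mol: a move of 1.0 kcal/mol.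

For the 123 pairs counted in this class, which 139 reactions make up, the sizes of the moves have these medians: 6.1 kcal/mol for a barrier, 0.7 kcal/mol for a gap; for eight of ten gaps the move is 1.3 kcal/mol or less; 85 of the pairs have a gap that is called at B3LYP-D3(BJ)/def2-SVP: at ωB97M-V/def2-TZVP the order is kept in 68 of these, turned round in none and too close to call in 17; this pair is one of those counted.

If a further pair of this class is in question, the gap at ωB97M-V/def2-TZVP is usually found within 1.3 kcal/mol of the gap at B3LYP-D3(BJ)/def2-SVP; the barriers themselves move at least twice as far: 6.1 kcal/mol in the median against 0.7 kcal/mol; none of these numbers says how accurate either level is.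

The gap of this pair moves by 1.0 kcal/mol, which lies within the 1.3 kcal/mol that covers eight cases of ten; at B3LYP-D3(BJ)/def2-SVP the two are too close to call; at ωB97M-V/def2-TZVP the ethyl member has the lower barrier.

How often such an estimate holds was counted on some computed cases of the class; for further cases it may hold less often.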